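`Br[C:4]#[N+:8][O-:2].CC(C)(C)[C:1](C1CC1)=[S:7]`

I start with what stays the same. Both reactions use one partner, `Br[C:4]#[N+:8][O-:2]`. Both thioketones carry a tert-butyl group on C1, and both have S7 double-bonded to C1. The reacting atoms are the same too. I write out the cyclopropyl case: `Br[C:4]#[N+:8][O-:2].CC(C)(C)[C:1](C1CC1)=[S:7]>>CC(C)(C)[C@:1]1(C2CC2)[O:2][N:8]=[C:4](Br)[S:7]1`. I read it atom by atom. S7 bonds to C4. O2 bonds to C1. So two new bonds form, C4-S7 and O2-C1, while S7-C1 drops to a single bond and C4-N8 drops from a triple to a double bond. The product ring holds five atoms: C1, O2, N8, C4 and S7.

Now the one change. The second group on C1 is cyclopropyl in this reaction and methoxymethyl in the other: `Br[C:4]#[N+:8][O-:2].COC[C:1](C(C)(C)C)=[S:7]>>COC[C@@:1]1(C(C)(C)C)[O:2][N:8]=[C:4](Br)[S:7]1`. I note the position. The group sits directly on a reacting atom. C1 is the atom that takes the new bond to O2, and S7 is its neighbour. Two questions are open. What does this swap do to the barrier? And where does each reaction end?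

I take the barrier now. Energies are given in electronic energy at ωB97M-V/def2-TZVP//B3LYP-D3(BJ)/def2-SVP in the gas phase and a barrier is counted from the separated molecules, unless something else is named. With the swap on C1, going from the methoxymethyl member to the cyclopropyl member raises the barrier in electronic energy above the separated molecules at ωB97M-V/def2-TZVP//B3LYP-D3(BJ)/def2-SVP in the gas phase by 3.0 kcal/mol, from 0.6 kcal/mol to 3.6 kcal/mol.

Next I look at the two transition states. Bond orders are Wiberg bond orders in the IAO basis and charges are IAO charges, at B3LYP-D3(BJ)/def2-SVP. The transition state is early in both members. I take O2-C1 now, the new bond at the atom with the group. How far has it come in each member? Then C4-S7, which starts at the neighbour S7. How far has that one come? And what charge sits on C4, O2 and S7? The two members are about the same in the share of its change in bond order that C4-S7 has made, the share of its change in bond order that O2-C1 has made, the charge on C4, the charge on O2 and the charge on S7, all at the transition state.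

I turn to the atom that carries the group. What charge sits on C1? The calculation finds -0.03 e on C1 at the transition state of the methoxymethyl member, and beside it -0.01 e on C1 at the transition state of the cyclopropyl member.

Now the end of the path, with the ring closed. Where does each reaction land? The reaction energy in electronic energy between the separate, relaxed molecules of the two sides at ωB97M-V/def2-TZVP//B3LYP-D3(BJ)/def2-SVP in the gas phase for the cyclopropyl member, -52.2 kcal/mol, is higher than that for the methoxymethyl member, -56.0 kcal/mol.

I take a last look at the two barriers, this time with the method of the geometries. The barrier in electronic energy above the separated molecules at B3LYP-D3(BJ)/def2-SVP in the gas phase for the cyclopropyl member, -1.3 kcal/mol, is higher than that for the methoxymethyl member, -3.9 kcal/mol.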